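How high is the barrier of this step, and how far does that number differ from one level of theory to the next?

Let us begin with the ring of five reacting atoms at the saddle point of `C1CC(/[CH:5]=[S+:8]/[O-:3])C1.FC(F)(F)[C:4]#[CH:6]>>FC(F)(F)[C:4]1=[CH:6][O:3][S:8][C@H:5]1C1CCC1`: C5, S8, O3, C6 and C4. The step drawn here, read from left to right, is a 1,3-dipolar cycloaddition of a sulfine (a thiocarbonyl oxide) to an alkyne.

Read the two molecules from their drawn structures. On the left, C5 carries a hydrogen and a four-membered carbon ring and is double-bonded to S8, which bears a formal positive charge. O3, attached to S8, bears the formal negative charge. In the alkyne, C4 carries the trifluoromethyl group and is triple-bonded to C6, which carries a hydrogen. Two bonds form: C5-C4 and O3-C6. C5-S8 drops to a single bond, and C4-C6 drops to a double bond.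

The saddle point and the minima on both sides were optimised at B3LYP-D3(BJ)/def2-SVP, and every other level here is a single point on those geometries. What barrier does that level give? What do the other levels give for this one saddle point, and how far does each lie from the geometry's own level?

The level is B3LYP-D3(BJ)/def2-SVP in the gas phase and the energies are given in electronic energy, unless something else is named; a barrier is counted from the separated molecules. Our reference is a barrier in electronic energy above the separated molecules at B3LYP-D3(BJ)/def2-SVP in the gas phase that comes to 6.2 kcal/mol. Two of the other levels share one basis set. One of the pair yields a barrier in electronic energy above the separated molecules at B3LYP/6-31G(d)//B3LYP-D3(BJ)/def2-SVP in the gas phase that comes to 15.4 kcal/mol. The other member of the pair yields a barrier in electronic energy above the separated molecules at B3LYP-D3(BJ)/6-31G(d)//B3LYP-D3(BJ)/def2-SVP in the gas phase that comes to 6.7 kcal/mol. Last comes a level with a functional and a basis set of its own, and the calculation gives a barrier in electronic energy above the separated molecules at ωB97M-V/def2-TZVP//B3LYP-D3(BJ)/def2-SVP in the gas phase that comes to 17.5 kcal/mol.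

Now the reaction energies, from the two reactants to `FC(F)(F)C1=COS[C@H]1C1CCC1`. The reference here is a -74.8 kcal/mol reaction energy in electronic energy between the separate, relaxed molecules of the two sides at B3LYP-D3(BJ)/def2-SVP in the gas phase. Next stands a -64.1 kcal/mol reaction energy in electronic energy between the separate, relaxed molecules of the two sides at B3LYP/6-31G(d)//B3LYP-D3(BJ)/def2-SVP in the gas phase. Beside it stands a -72.5 kcal/mol reaction energy in electronic energy between the separate, relaxed molecules of the two sides at B3LYP-D3(BJ)/6-31G(d)//B3LYP-D3(BJ)/def2-SVP in the gas phase. The series closes with a -60.9 kcal/mol reaction energy in electronic energy between the separate, relaxed molecules of the two sides at ωB97M-V/def2-TZVP//B3LYP-D3(BJ)/def2-SVP in the gas phase.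

Now set each level beside the geometry's own, in the same order. For the first member of the pair, in electronic energy in the gas phase, the change from B3LYP-D3(BJ)/def2-SVP to B3LYP/6-31G(d)//B3LYP-D3(BJ)/def2-SVP raises the barrier, counted from the separated molecules, by 9.2 kcal/mol. For its partner, in electronic energy in the gas phase, the change from B3LYP-D3(BJ)/def2-SVP to B3LYP-D3(BJ)/6-31G(d)//B3LYP-D3(BJ)/def2-SVP moves the barrier, counted from the separated molecules, by 0.5 kcal/mol, which counts as about the same. For the remaining level, in electronic energy in the gas phase, the change from B3LYP-D3(BJ)/def2-SVP to ωB97M-V/def2-TZVP//B3LYP-D3(BJ)/def2-SVP raises the barrier, counted from the separated molecules, by 11.3 kcal/mol.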